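The reacting atoms of `COC(=O)Oc1ccc[c:8]([N:2]=[N+:7]=[N-:3])[n:9]1` sit side by side at one edge of a six-membered ring: N9 is the ring nitrogen, and C8, its neighbour in the ring, carries the azide group through N2. The chain runs N2, N7, N3, with a formal plus charge on N7 and a formal minus charge on the end atom N3. On the other side of N9, the neighbouring ring carbon carries a methyl carbonate group, joined through oxygen. The product side is `COC(=O)Oc1ccc[c:8]2[n:2][n:7][n:3][n:9]12`. The step drawn here, read from left to right, is an azide-tetrazole ring closure.

The one new bond as drawn is N9-N3, which joins the end of the azide chain to the ring nitrogen. The drawing breaks no bond. C8-N2, a single bond on the left, gains double-bond character on the right. N3 has one neighbour on the left and two on the right, N7 and N9. N9 is bonded to two atoms on the left and to three on the right: C8, N3 and the ring carbon that carries the methyl carbonate group. The product has two rings that share one bond: the six-membered ring of the starting material and a new five-membered ring of one carbon and four nitrogens. The product as drawn carries no formal charges.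

One set of geometries, optimised at B3LYP-D3(BJ)/def2-SVP, serves both levels; electronic energies in the gas phase are used throughout; each reaction energy is taken between the reactant and the product, each at its lowest located minimum. At B3LYP-D3(BJ)/def2-SVP this step's reaction energy is 6.7 kcal/mol; at ωB97M-V/def2-TZVP it is 1.4 kcal/mol, a shift of -5.3 kcal/mol. In this class, with 401 steps counted, shifts run from -6.2 kcal/mol to -5.1 kcal/mol in eight cases of ten, with a median of -5.7 kcal/mol; among those counted, this step lies inside that span. For a further step in this class, take 5.7 kcal/mol off the value at B3LYP-D3(BJ)/def2-SVP, and the result estimates that step's reaction energy at ωB97M-V/def2-TZVP, with a margin of 0.6 kcal/mol (how far that span reaches from its median); it is the shift's spread that the margin measures: how near either level comes to the true value is another matter. For this step the rule yields 6.7 kcal/mol less 5.7 kcal/mol, that is 1.0 kcal/mol; at ωB97M-V/def2-TZVP the calculation gives 1.4 kcal/mol, 0.4 kcal/mol away, inside the margin.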